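A: The forecaster had the structures, the bonds that change, the level and the medium. Every number from the calculation stayed hidden from it. The step as drawn is `C[Si](C)(C)C[N+:5]([BH-:9](C)C)=[CH2:6]>>C[Si](C)(C)C[N:5]([B:9](C)C)[CH3:6]`.

B: What is it, by class?

A: The step drawn here, read from left to right, is a hydride shift from boron to carbon in the Lewis adduct of a borane and an imine. The step starts from the Lewis adduct of the borane and the imine, and the B-N bond stays; this calculation treats that adduct alone, in the gas phase.

B: What does the drawing fix?

A: On the left, H9 is bonded to B9, N5 carries the plus charge and B9 the minus charge. On the right, the former H9 is bonded to C6 and the formal charges are gone. H9-C6 forms, B9-H9 breaks and C6-N5 drops to a single bond. N5 links B9 and C6 on both sides, and the trimethylsilylmethyl group stays on N5.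

B: What did the forecaster make of that?

A: The forecaster reasoned that the anionic boron with its two methyl groups would make H9 a good hydride donor. It thought that C6 would be a strong acceptor with only hydrogens on it. It judged that bending the boron-hydrogen bond toward C6 would raise the barrier. It argued that the polarity of both partners and the large driving force would lower it. The forecaster inferred a figure for the barrier from that balance.

B: And the transition state?

A: The forecaster expected a strong release of energy from the loss of the formal charges and from a pi interaction between boron and nitrogen. It concluded that the transition state should therefore be early. It pictured B9-H9 as stretched in moderation, and it pictured H9-C6 as still long.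

B: Now the energies. On what footing?

A: The level is ωB97M-V/def2-TZVP//B3LYP-D3(BJ)/def2-SVP in the gas phase and the energies are given in electronic energy with zero-point energy, unless something else is named; a barrier is counted from the reactant at its lowest located minimum. Across the step the calculation gives a reaction energy of -30.3 kcal/mol in electronic energy with zero-point energy between the separate, relaxed molecules of the two sides at ωB97M-V/def2-TZVP//B3LYP-D3(BJ)/def2-SVP in the gas phase.

B: And the climb?

A: In the calculation the step faces a barrier of 26.8 kcal/mol in electronic energy with zero-point energy above the reactant at its lowest located minimum at ωB97M-V/def2-TZVP//B3LYP-D3(BJ)/def2-SVP in the gas phase. The blind forecast of 14.0 kcal/mol for the barrier in electronic energy with zero-point energy above the reactant at its lowest located minimum at ωB97M-V/def2-TZVP//B3LYP-D3(BJ)/def2-SVP in the gas phase was 12.8 kcal/mol too low.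

B: What moves at the saddle point?

A: The optimised structure has a single imaginary frequency of 343i cm-1. Of the stretching of the two forming and breaking bonds in the imaginary mode, H9-C6 makes up 98%, and of the stretching of the two forming and breaking bonds in the imaginary mode, B9-H9 makes up 2%. Along the path the bonds change in one stage.

B: Take the bond to carbon.

A: The path closes on an H9-C6 distance of 1.09 Å at the product end of the path. The saddle point has an H9-C6 distance of 1.89 Å at the transition state. The forecast of 1.55 Å for H9-C6 was 0.34 Å too short.

B: And the bond to boron?

A: The path opens with a B9-H9 distance of 1.23 Å at the reactant end of the path. The saddle point has a B9-H9 distance of 1.27 Å at the transition state. The forecast of 1.33 Å for B9-H9 was 0.06 Å too long, which counts as a hit.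

B: What about the charges on the atoms involved?

A: Charges are IAO charges and bond orders are Wiberg bond orders in the IAO basis, at B3LYP-D3(BJ)/def2-SVP. The calculation has -0.06 e on H9 at the reactant end of the path and 0.00 e on H9 at the transition state. For the carbon it has -0.09 e on C6 at the reactant end of the path and -0.01 e on C6 at the transition state.

B: How far have the bonds come at the saddle point?

A: The computed structure has H9-C6 with a bond order of 0.11 and B9-H9 with a bond order of 0.75. Beside them stand C6-N5 with a bond order of 1.51 and B9-N5 with a bond order of 0.55. H9-C6 has made 12% of its change in bond order, and B9-H9 has made 20% of its change in bond order. The two forming and breaking bonds have made 16% of their change in bond order on average. The blind forecast that the transition state would be early holds: the transition state is early.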